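What can be read off the drawing alone? The reactant `OC(C[CH:8]=[O:5])[CH:7]([OH:6])[CH2:3]O` carries an aldehyde group at one end of its chain, with carbon C8 doubly bonded to oxygen O5. C7 bears the hydroxyl group made of O6 and H6, and it is bonded to C3, a methylene carbon with a hydroxyl group of its own. Between C7 and C8 sit a hydroxyl-bearing carbon and a methylene group. The product `OC(C[CH:8]([OH:5])[CH2:3]O)[CH:7]=[O:6]` has the roles exchanged. C7 is now the aldehyde carbon with O6, and C8 is the carbinol carbon carrying O5, H6 and the hydroxymethyl group.

Which bonds must change for that? C8-C3 forms and O5-H6 forms. C3-C7 breaks and O6-H6 breaks. In the drawing C7-O6 rises to a double bond, and C8-O5 drops to a single bond. The six reacting atoms C8, C3, C7, O6, H6 and O5 make up a ring of six at the transition state.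

What would one say before seeing any number? The forecaster reasoned that cleaving C3-C7 is the most demanding event, and it reasoned that this cleavage drives the new carbonyl at C7. It therefore expected that bond to be strongly stretched at the saddle point. The proton was expected to sit roughly between the two oxygens. The forecaster argued that O5 becomes strongly basic only as C3 adds to C8, so the proton should be the less advanced of the two. By change in bond order it expected C3-C7 to be further along than O6-H6. On the cost, the forecaster thought that no catalyst would steady the developing charges. It judged the incipient carbonyl to repay the broken carbon-carbon bond only in part, and it judged C3 a poor nucleophile. It expected a barrier above ordinary pericyclic values.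

How long are the four bonds at the saddle point? The calculation gives C8-C3 at 2.18 Å and O5-H6 at 1.24 Å and C3-C7 at 2.23 Å and O6-H6 at 1.17 Å at the transition state. On the breaking carbon-carbon bond: the forecast of 2.15 Å for C3-C7 was 0.08 Å too short, which counts as a hit. On the breaking bond from oxygen to hydrogen: the forecast of 1.20 Å for O6-H6 was 0.03 Å too long, which counts as a hit.

A length alone does not say what share of its change a bond has made, and for that a definition is needed: the charges are IAO charges and the bond orders are of Wiberg's kind, in the IAO basis, at B3LYP-D3(BJ)/def2-SVP on the data set's geometries. On the breaking pair, C3-C7 has made 61% of its change in bond order at the transition state, and O6-H6 has made 45% of its change in bond order. On the forming pair, C8-C3 has made 41% of its change in bond order, and O5-H6 has made 44% of its change in bond order. How do these shares rank? C8-C3, O5-H6 and O6-H6 are about equally far along at the transition state. On C3-C7 against O6-H6: the blind forecast that C3-C7 would be further along than O6-H6 at the transition state has the numbers leaning in its favour: they put C3-C7 ahead, though not by enough on every measure for a firm call. On the place of the whole picture between the two sides, on average the four forming and breaking bonds stand at 48% of their change in bond order at the transition state, and the saddle point is central.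

Is charge piling up on the shifting carbon? The calculation gives C3 with a charge of -0.21 e at the transition state, between C7 with a charge of 0.18 e and C8 with a charge of 0.19 e.

Now the energies, and whose they are must be known beforehand. The saddle point and the energies, at B3LYP-D3/TZVP, come from the RGD1 data set, which assigned the saddle point to this reaction with a trained classifier and reports no path followed from it at a DFT level; ours, on the data set's geometries, are the bond orders and charges, at B3LYP-D3(BJ)/def2-SVP. As a convention, energies are given in electronic energy at B3LYP-D3/TZVP in the gas phase, unless something else is named, and a barrier is counted from the reactant as the data set optimised it on its own. How high is the climb? The calculation gives a barrier of 72.1 kcal/mol in electronic energy at B3LYP-D3/TZVP in the gas phase (above the reactant as the data set optimised it on its own). On that height: the blind forecast of 55.0 kcal/mol for the barrier in electronic energy at B3LYP-D3/TZVP in the gas phase (above the reactant as the data set optimised it on its own) was 17.1 kcal/mol too low. How do the two sides compare? The calculation gives a reaction energy in electronic energy at B3LYP-D3/TZVP in the gas phase (between the molecules of the two sides, each as the data set optimised it on its own) that comes to 2.7 kcal/mol. For the way back it gives a reverse barrier of 69.4 kcal/mol in electronic energy at B3LYP-D3/TZVP in the gas phase (above the product as the data set optimised it on its own).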